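Which bonds have to be made and which broken in `F[C:6]1=[CH:12][CH2:8][CH2:3][CH:7]=[CH:11]1.[CH:9]#[CH:10]>>F[c:6]1[cH:12][cH:8][cH:3][cH:7][cH:11]1.[CH2:9]=[CH2:10]`, and what stands on each side? The step drawn here, read from left to right, is a transfer of two hydrogens from a cyclohexadiene to an alkyne, drawn as one step. H8-C9 and H3-C10 are the two bonds to be made; H8-C8 and C3-H3 are the two to be broken. On the left stand a fluorinated cyclohexadiene and ethyne. The cyclohexadiene has a six-membered carbon ring with one fluorine substituent. The fluorine sits on C6, which carries a double bond to C12; C7 and C11 share the other double bond of the ring, and C11 is bonded to C6. C8 and C3 are neighbouring methylene carbons, each with two hydrogens. Ethyne has a C9-C10 triple bond with one hydrogen on each carbon. On the right stand fluorobenzene and ethene. Fluorobenzene has a benzene ring in which C8 and C3 each bear one hydrogen. In ethene, C9 and C10 are joined by a double bond and each bear two hydrogens. The comparison is of electronic energies in the gas phase; each reaction energy is taken between the separate, relaxed molecules of the two sides; one set of geometries, optimised at B3LYP-D3(BJ)/def2-SVP, serves both levels. From B3LYP-D3(BJ)/def2-SVP to ωB97M-V/def2-TZVP this step's reaction energy goes from -55.9 kcal/mol to -50.7 kcal/mol: a shift of +5.2 kcal/mol. In this class, with 46 steps counted, shifts run from +3.3 kcal/mol to +5.3 kcal/mol in eight cases of ten, with a median of +4.2 kcal/mol; this step, one of those counted, lies inside that span. As to a further step of the class, its reaction energy at B3LYP-D3(BJ)/def2-SVP plus 4.2 kcal/mol stands for the one at ωB97M-V/def2-TZVP; 1.1 kcal/mol is the margin, as far as that span reaches from the median; the margin tells how well the one level can stand in for the other in this class, not how accurate either is. On this step: -55.9 kcal/mol plus 4.2 kcal/mol gives -51.7 kcal/mol; at ωB97M-V/def2-TZVP the calculation gives -50.7 kcal/mol; the two values lie 1.0 kcal/mol apart, inside the margin; taken over unchanged, the value at B3LYP-D3(BJ)/def2-SVP would lie 5.2 kcal/mol from the one at ωB97M-V/def2-TZVP.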